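`CC(C)(C)/[N:9]=[CH:2]/[CH:8]=[CH:6]\[O:3][C:5](C)=O`

An acetyl group sits on O3 and a tert-butyl group on N9 in the reaction `CC(C)(C)/[N:9]=[CH:2]/[CH:8]=[CH:6]\[O:3][C:5](C)=O>>CC(C)(C)[N:9]([C:5](C)=O)/[CH:2]=[CH:8]\[CH:6]=[O:3]`. The starting molecule is an enol acetate that also holds an imine: O3 is bonded to C6, which carries a double bond to C8; C8 is singly bonded to C2, and C2 carries a double bond to N9. Each of C6, C8 and C2 bears one hydrogen, and C5, the carbonyl carbon of the acetyl group, bears a methyl group and a carbonyl oxygen. A chain of three carbons, C6, C8 and C2, separates the oxygen from the nitrogen. The acetyl group passes from oxygen to nitrogen: O3-C5 breaks and a new bond N9-C5 forms. The double bonds shift along the chain: C6-O3 rises to a double bond, C8-C6 drops to a single bond, C2-C8 rises to a double bond and N9-C2 drops to a single bond. The product is an aldehyde at C6, with O3 as its carbonyl oxygen, and N9 is now an amide nitrogen bearing the acetyl group.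

36 reactions that we have computed ourselves make up a card (the numbers of one class's reactions, counted together) of this reaction's class: each is, as drawn, a 1,5-shift of an acyl group from oxygen to nitrogen; they all start from a 3-(methylimino)prop-1-enyl carboxylate, carbonate, carbamate or thiocarbonate, a 3-(methylimino)prop-1-enyl acetate with a group at position 2, a 3-iminoprop-1-enyl acetate with a carbon group other than methyl on nitrogen, or a 3-(methylimino)prop-1-enyl carboxylate with methyl at position 1 (the carbon that bears oxygen) and a carbon group at position 3 (the imine carbon). Electronic energies throughout, at ωB97M-V/def2-TZVP//B3LYP-D3(BJ)/def2-SVP in the gas phase; barriers are measured from the minimum at the reactant end of the path. The card's barriers: median 10.2 kcal/mol; eight in ten from 7.3 kcal/mol to 15.5 kcal/mol. The card checks itself: one member is left out and estimated by the median of the rest, and so each in turn; the mean miss is 2.1 kcal/mol, and 58% of the members are met within two kcal/mol. The estimate for this reaction is 10.3 kcal/mol: the median of the members beside it. This reaction's own calculation finds a barrier of 9.7 kcal/mol. This barrier lies inside the span in which eight of ten of the card's barriers lie. At 0.6 kcal/mol too high, the estimate's miss is smaller than the card's mean error of 2.1 kcal/mol. At the saddle point, N9-C5 measures 1.83 Å to 1.88 Å in eight of ten of the card's reactions, 1.84 Å by the card's estimate and 1.84 Å in the calculation; O3-C5 measures 1.50 Å to 1.60 Å in eight of ten of the card's reactions, 1.54 Å by the card's estimate and 1.62 Å in the calculation.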